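`C[n:3]1[n:8][n:2][c:7](-c2ccccc2-c2ccccc2)[n:9]1`

A: The ring carries a methyl group on N3 and a biphenyl group on C7. N9 sits between those two atoms, and N8 and N2 bear no substituent.

B: Write out the step.

A: `C[n:3]1[n:8][n:2][c:7](-c2ccccc2-c2ccccc2)[n:9]1>>C[N-:3][N+:9]#[C:7]c1ccccc1-c1ccccc1.[N:8]#[N:2]`

B: What kind of step is that?

A: As drawn, from left to right, this step is a loss of dinitrogen from a 2,5-disubstituted tetrazole to a nitrile imine.

B: Which bonds go?

A: C7-N2 and N3-N8 break. N8 and N2 depart as dinitrogen. N3, N9 and C7 stay in the other product, drawn with a negative charge on N3 and a positive charge on N9.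

B: What would one expect from the structures alone?

A: The forecaster reasoned that losing the aromatic stabilisation of the ring would trade against gaining the strong triple bond of dinitrogen. It expected the biphenyl and methyl groups to lower the cost of the dipole a little. Neither group should polarise the step strongly, and the barrier should call for strong heating.

B: And the overall energy?

A: Counted as electronic energy, the products should lie above the reactant. The forecaster reasoned that a high-energy dipole plus dinitrogen would not repay the ring and its two sigma bonds. Dinitrogen formation should keep that cost from being larger.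

B: How high is the climb, then?

A: A convention comes first: unless something else is named, an energy here is an electronic energy at ωB97M-V/def2-TZVP on geometries from B3LYP-D3(BJ)/def2-SVP in the gas phase, and a barrier is counted from the reactant at its lowest located minimum. The calculation gives a 49.9 kcal/mol barrier in electronic energy above the reactant at its lowest located minimum at ωB97M-V/def2-TZVP//B3LYP-D3(BJ)/def2-SVP in the gas phase. On the height of the saddle point: the blind forecast of 41.0 kcal/mol for the barrier in electronic energy above the reactant at its lowest located minimum at ωB97M-V/def2-TZVP//B3LYP-D3(BJ)/def2-SVP in the gas phase was 8.9 kcal/mol too low.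

B: From where else can the count start?

A: The end of the path is a starting point of its own, with a 50.0 kcal/mol barrier in electronic energy above the minimum at the reactant end of the path at ωB97M-V/def2-TZVP//B3LYP-D3(BJ)/def2-SVP in the gas phase.

B: What do other levels do on the same structures?

A: Keeping the structures of the saddle point and of the minima on both sides as B3LYP-D3(BJ)/def2-SVP gave them, the barrier in electronic energy above the reactant at its lowest located minimum in the gas phase is 41.6 kcal/mol at B3LYP-D3(BJ)/def2-SVP, 40.3 kcal/mol at B3LYP-D3(BJ)/6-31G(d), 49.6 kcal/mol at ωB97X-D/6-311+G(d,p), 50.1 kcal/mol at ωB97X-D/def2-TZVP and 49.9 kcal/mol at ωB97M-V/def2-TZVP.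

B: Now take each shift against the level of the geometry.

A: Start with this one: going from B3LYP-D3(BJ)/def2-SVP to B3LYP-D3(BJ)/6-31G(d)//B3LYP-D3(BJ)/def2-SVP, in electronic energy in the gas phase, lowers the barrier, counted from the reactant at its lowest located minimum, by 1.3 kcal/mol. Next, going from B3LYP-D3(BJ)/def2-SVP to ωB97X-D/6-311+G(d,p)//B3LYP-D3(BJ)/def2-SVP, in electronic energy in the gas phase, raises the barrier, counted from the reactant at its lowest located minimum, by 8.0 kcal/mol. Then, going from B3LYP-D3(BJ)/def2-SVP to ωB97X-D/def2-TZVP//B3LYP-D3(BJ)/def2-SVP, in electronic energy in the gas phase, raises the barrier, counted from the reactant at its lowest located minimum, by 8.5 kcal/mol.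

B: Where does the step lead?

A: The path ends with a reaction energy of 22.9 kcal/mol in electronic energy between the minima at the two ends of the path at ωB97M-V/def2-TZVP//B3LYP-D3(BJ)/def2-SVP in the gas phase. Beside it stands a reaction energy of 20.2 kcal/mol in electronic energy between the minima at the two ends of the path at B3LYP-D3(BJ)/def2-SVP in the gas phase. The separate products give a reaction energy of 24.5 kcal/mol in electronic energy between the separate, relaxed molecules of the two sides at ωB97M-V/def2-TZVP//B3LYP-D3(BJ)/def2-SVP in the gas phase. The blind forecast of 21.0 kcal/mol for the reaction energy in electronic energy between the separate, relaxed molecules of the two sides at ωB97M-V/def2-TZVP//B3LYP-D3(BJ)/def2-SVP in the gas phase was 3.5 kcal/mol too low.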